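`CC(C)[C@:4]1(C)[O:6][O:1][O:9][CH2:2]1>>[O+:9]([O-:1])=[CH2:2].CC(C)[C:4](C)=[O:6]`. Two bonds of the five-membered ring break, C2-C4 and O1-O6. The ring as drawn holds two carbon atoms and a chain of three oxygen atoms; one ring carbon is a methylene group, the other bears a methyl and an isopropyl group. The fragments drawn are a ketone and a carbonyl oxide. In the calculation the product end of the path is one complex in which the product molecules lie side by side.

In the order reactant end of the path, transition state, product end, the bonds that change have these Wiberg orders (IAO basis, at B3LYP-D3(BJ)/def2-SVP): C2-C4 0.95, 0.51, 0.00; O1-O6 0.96, 0.35, 0.00; C2-O9 0.97, 1.20, 1.57; O6-C4 0.92, 1.44, 1.84. O1-O6 is one of the two oxygen-oxygen bonds of the ring, and C2-C4 is its only carbon-carbon bond, joining the methylene group to the fully substituted carbon; among the bonds that form or break the one furthest along at the transition state is O1-O6, which breaks, at 64% of its change in bond order; the one least far along is C2-C4, which breaks, at 46%. C2-C4 makes up 81% of the stretching of the two breaking bonds in the transition state's imaginary mode (449i cm-1): the largest share.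

Again reactant end, transition state, product end of the path: the labelled atoms' IAO charges, at B3LYP-D3(BJ)/def2-SVP, in e: C2 -0.05, -0.03, 0.04; O9 -0.20, 0.01, 0.06; O1 -0.05, -0.22, -0.45; O6 -0.23, -0.37, -0.43; C4 0.21, 0.27, 0.40. O1 is the middle oxygen of the three-oxygen chain and is drawn as the terminal, formally negative oxygen of the carbonyl oxide; the largest shift toward negative charge among the labelled atoms on the way to the transition state is O1's: 0.17 e. O9 is the ring oxygen bonded to the methylene carbon C2, and in the drawn product it carries the formal positive charge. O9 sits next to both breaking bonds, being bonded to O1 on one side and to C2 on the other; among the labelled atoms O9 has become more positive by 0.21 e on the way to the transition state, more than any other. Of the whole shift in charge on the labelled atoms about half lies before the transition state. For the opening of the ring into ketone and carbonyl oxide the calculation gives a barrier of 28.4 kcal/mol in electronic energy above the reactant at its lowest located minimum at ωB97M-V/def2-TZVP//B3LYP-D3(BJ)/def2-SVP in the gas phase. ωB97M-V/def2-TZVP puts the barriers of this class too high, and here B3LYP-D3(BJ)/def2-SVP happens to be the better guide: in the gas phase it gives this step an electronic barrier of 18.8 kcal/mol above the reactant at its lowest located minimum.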